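Look at which groups sit on or next to the reacting atoms of this step: a stretch of three carbons carrying methyl groups, a nitrogen at each end of it, and a hydroxyl group beside one of those nitrogens, all in `[H]/[N:4]=[C:2](\C)[C:1](C)(C)[C:3](C)(O)[NH2:5]>>C[C:2]([NH2:4])=[C:1](C)C.[H]/[N:5]=[C:3](\C)O`. A class here gathers steps in which the same bonds change; in this step a hydrogen-nitrogen bond forms, a carbon-carbon bond breaks, a hydrogen-nitrogen bond breaks, a carbon-carbon single bond becomes a double bond, a carbon-nitrogen single bond becomes a double bond and a carbon-nitrogen double bond becomes a single bond; its fellow members are steps that start from one molecule, from a public data set, recomputed here. Membership goes by the changing bonds and by which of them share an atom, not by what else the molecule bears; the largest member has 10 non-hydrogen atoms.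

Now read the reactant with me. You have one open chain, and the path along it runs N4, C2, C1, C3, N5. What sits on C2? A methyl group, and a double bond to N4, which carries one hydrogen of its own. Next to it stands C1, a quaternary carbon: you find two methyl groups on it, C2 on one side and C3 on the other, and no hydrogen at all. And C3? It bears a methyl group, a hydroxyl group and N5, an amino nitrogen with two hydrogens, one of them H5.

Which bonds change? H5 leaves N5 for N4: N5-H5 breaks and N4-H5 forms. C1-C3 breaks as well, and the one molecule comes apart in two. C2-N4 drops to a single bond. At the saddle point the reacting atoms, N4, C2, C1, C3, N5 and H5, form a ring of six atoms.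

What is new in the products? In one, C2-C1 rises to a double bond, and C2 now bears an amino group built on N4. In the other, C3-N5 rises to a double bond, N5 has one hydrogen, and C3 bears its methyl and hydroxyl groups.

On geometries from B3LYP-D3(BJ)/def2-SVP throughout: electronic energies in the gas phase, with barriers from the minimum at the reactant end of the path. +9.3 kcal/mol: by so much this step's barrier moves from B3LYP-D3(BJ)/def2-SVP, 30.9 kcal/mol, to ωB97M-V/def2-TZVP, 40.2 kcal/mol. Over 46 steps of the class, computed alike, that change has a median of +7.7 kcal/mol; its middle eight tenths run from +5.1 kcal/mol to +9.6 kcal/mol: this step lies inside that span. For a next step computed alike expect the barrier at ωB97M-V/def2-TZVP within 2.6 kcal/mol of its barrier at B3LYP-D3(BJ)/def2-SVP plus the class's median: in the class itself that held for eight of ten or more of the steps. Left as it stands, this step's 30.9 kcal/mol at B3LYP-D3(BJ)/def2-SVP lies 9.3 kcal/mol from its barrier at ωB97M-V/def2-TZVP; the class's median added gives a sum of 38.6 kcal/mol, 1.6 kcal/mol away: within the allowance. This step is one of the 46 steps counted.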